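Take the step as drawn, `CC(C)[C:8](C)=[C:7]=O.CC(F)=[C:5]=[O:6]>>C/C(F)=[C:5]1/[C@:8](C)(C(C)C)[C:7](=O)[O:6]1`, and look at what sits around the reacting atoms. In the first molecule, C8 carries a methyl group and an isopropyl group, and it is double-bonded to C7, which also holds a doubly bonded oxygen. In the second molecule, C5 is double-bonded to O6 on one side. On the other side it is double-bonded to a carbon bearing a methyl group and a fluorine atom.

What happens to these atoms? Follow the labels into the product, and you find a four-membered ring of C5, C8, C7 and O6. Two bonds form, C8-C5 and C7-O6. C8-C7 drops to a single bond, and so does C5-O6. C7 keeps its other oxygen as the ring's carbonyl group, and C5 keeps its double bond to the carbon with the fluorine.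

As drawn, from left to right, this step is a [2+2] cycloaddition of two ketenes to a 4-alkylidene beta-lactone (the diketene type).

Now for the open questions. How high is the barrier on the way to that ring? And how far does the number differ from one level to another? The saddle point and the minima on both sides were optimised at B3LYP-D3(BJ)/def2-SVP, and every other level is a single point on those geometries. One convention before any energy: what follows is electronic energy at B3LYP-D3(BJ)/def2-SVP in the gas phase wherever nothing else is named, with each barrier counted from the separated molecules.

Take the shifts before you see the barriers themselves, and begin with the dispersion term. At B3LYP-D3(BJ)/def2-SVP, in electronic energy, the D3(BJ) dispersion term lowers the barrier, counted from the separated molecules, by 7.5 kcal/mol. Next, change the functional and the basis set in one move. Going from B3LYP-D3(BJ)/def2-SVP to M06-2X/6-311+G(d,p)//B3LYP-D3(BJ)/def2-SVP, in electronic energy in the gas phase, raises the barrier, counted from the separated molecules, by 1.7 kcal/mol.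

So where do the barriers themselves stand? With the saddle point and the minima on both sides kept as optimised at B3LYP-D3(BJ)/def2-SVP, the barrier in electronic energy above the separated molecules in the gas phase comes to 2.9 kcal/mol at B3LYP-D3(BJ)/def2-SVP, 10.4 kcal/mol at B3LYP/def2-SVP and 4.6 kcal/mol at M06-2X/6-311+G(d,p).

Now turn to the two ends of the step, the separated ketenes and the product. For the geometry's own level, the calculation has a reaction energy in electronic energy between the separate, relaxed molecules of the two sides at B3LYP-D3(BJ)/def2-SVP in the gas phase that comes to -46.8 kcal/mol. Beside it stands a reaction energy in electronic energy between the separate, relaxed molecules of the two sides at B3LYP/def2-SVP//B3LYP-D3(BJ)/def2-SVP in the gas phase that comes to -40.4 kcal/mol. The last entry for you to note is a reaction energy in electronic energy between the separate, relaxed molecules of the two sides at M06-2X/6-311+G(d,p)//B3LYP-D3(BJ)/def2-SVP in the gas phase that comes to -45.8 kcal/mol.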